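Which bonds have to be made and broken in the step `C[C:7](=[O:5])[O:6][C:9]1([CH3:2])CCCC1>>C[C:7]([OH:5])=[O:6].C1CC[C:9](=[CH2:2])C1`, and between which named atoms?

The step drawn here, read from left to right, is an ester pyrolysis (syn elimination of an acid from a carboxylic or carbonic ester).

The H2-O5 bond is new on the product side, and the H2-C2 and C9-O6 bonds are gone. On the left stands one molecule, `C[C:7](=[O:5])[O:6][C:9]1([CH3:2])CCCC1`, the acetic acid ester of a tertiary cyclopentanol. In this ester, C7 is the carbonyl carbon of an acetyl group, with a double bond to O5 and a single bond to O6. The oxygen O6 is the ester oxygen, bonded to C9. C9 is a carbon of the five-membered ring and bears no hydrogen. C2 is the carbon of the methyl group on C9, and H2 is one of the three hydrogens of that methyl group. Of the hydrogens in the drawing, H2 is the only one whose bonds change.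

On the right stand two molecules. The first is acetic acid, `C[C:7](=[O:6])[OH:5]`, in which O5 carries the former H2 as a hydroxyl oxygen. The C7-O5 bond drops to a single bond, and the O6-C7 bond rises to a double bond. The second is methylenecyclopentane, `[CH2:2]=[C:9]1CCCC1`, an alkene with C2 as its methylene end and C9 as its ring carbon. The C2-C9 bond rises to a double bond.

Both reaction energies are taken between the separate, relaxed molecules of the two sides, the reactant side's energy being taken off the product side's; the geometries, the harmonic frequencies and the energies all come from one level, B3LYP-D3(BJ)/def2-SVP in the gas phase; the class is one in which one molecule becomes two. The correction of this step is -2.4 kcal/mol: its reaction energy is 21.5 kcal/mol in electronic energy and 19.1 kcal/mol with zero-point energy. Every vibration keeps some energy even at absolute zero, its zero-point energy; one molecule ends as two, so some vibrations have turned into free motion, and the product side holds less zero-point energy. Over 8,144 computed steps of every class in which one molecule becomes two (up to 24 non-hydrogen atoms), the correction has a median of -3.8 kcal/mol, and four in five lie between -5.0 kcal/mol and -2.4 kcal/mol; for any such step of a class not counted here: take 3.8 kcal/mol off its electronic reaction energy; margin 1.4 kcal/mol. Among 226 counted steps of this class the median correction is -3.0 kcal/mol; -3.5 kcal/mol to -2.4 kcal/mol holds four in five; this step's own correction lies at the upper end of that range. With the class known, take 3.0 kcal/mol off a further step's electronic reaction energy to get the one with zero-point energy, with a margin of 0.6 kcal/mol, that range's farthest reach from its median; the margins told here describe the correction's spread, not the reaction energy's accuracy. For this step the count of molecules alone leads to 17.7 kcal/mol, the calculation to 19.1 kcal/mol: a gap of 1.4 kcal/mol, inside the count's margin of 1.4 kcal/mol. With the class's median instead, 21.5 kcal/mol less 3.0 kcal/mol makes 18.5 kcal/mol, 0.6 kcal/mol away from the computed 19.1 kcal/mol, inside the class's margin of 0.6 kcal/mol; the nearer estimate is the class's.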